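Question: which bonds change in the step `C=[C:8](C)[NH:4][CH:7](N)[NH2:1]>>[H]/[N:4]=[CH:7]/N.C=[C:8](C)[NH2:1]`, and how high is its barrier? What changes in this step is this: a carbon-nitrogen bond forms, two carbon-nitrogen bonds break and a carbon-nitrogen single bond becomes a double bond; the class of this step holds steps that start from one molecule, taken from a public data set and computed anew, that share one pattern of such changes with it. In the steps of one class the same bonds change and the same ones share an atom; the members have at most 10 non-hydrogen atoms.

C7 in the open-chain reactant `C=[C:8](C)[NH:4][CH:7](N)[NH2:1]` bears one hydrogen and three nitrogen atoms: the amino nitrogen N1, a second amino group without a label, and N4. N4 bears one hydrogen and links C7 to C8. C8 is an alkene carbon, with a methyl group and a double bond to a terminal methylene group.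

N1 leaves C7 and ends up on C8, while N4 parts from C8 and stays on C7. By label, C8-N1 forms, N4-C8 breaks and C7-N1 breaks in the same step, and C7-N4 rises to a double bond. At the saddle point the reacting atoms C8, N4, C7 and N1 form a ring of four atoms.

The step gives two molecules. In `[H]/[N:4]=[CH:7]/N` the new double bond joins C7 to N4, so that N4 now bears one hydrogen and C7 bears one hydrogen and the unlabelled amino group. In `C=[C:8](C)[NH2:1]` the new bond joins N1 to C8, so that the alkene carbon now bears an amino group in place of N4.

In this class one molecule passes through the saddle point; level, geometries and harmonic frequencies: B3LYP-D3(BJ)/def2-SVP; an ideal gas, 298.15 K, 1 atm; barriers count from the minimum at the reactant end of the path. A Gibbs free energy of activation adds to the electronic barrier the changes in zero-point energy, thermal enthalpy and, times minus the temperature, entropy. In electronic energy the barrier is 67.8 kcal/mol, in free energy 65.9 kcal/mol: this step's correction comes to -1.9 kcal/mol. Over 156 counted steps of the class: a median correction of -1.9 kcal/mol, -3.6 kcal/mol to -0.6 kcal/mol for four in five; this step's correction lies inside that range. With 1.9 kcal/mol taken off, the electronic barrier met the barrier in free energy within 1.7 kcal/mol in at least four of five counted steps; the same serves for a further step of the class. For this step the median correction gives 65.9 kcal/mol, the computed barrier 65.9 kcal/mol: a gap of 0.0 kcal/mol, inside the margin.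

How often such an estimate holds was counted on some computed cases of the class; for further cases it may hold less often.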